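`C[C@H]1[C@H](C=O)[C@@:9]2(c3ccccc3)[N:6]=[CH:4][C@@H:7]1[N:3]=[N:1]2`

Two bonds have to break here, C9-N1 and N3-C7, and no new bond has to join atoms that stand apart: `C[C@H]1[C@H](C=O)[C@@:9]2(c3ccccc3)[N:6]=[CH:4][C@@H:7]1[N:3]=[N:1]2>>C[C@H]1[C@H](C=O)[C:9](c2ccccc2)=[N:6][CH:4]=[CH:7]1.[N:3]#[N:1]`. C9 and C7 are the two bridgeheads of the bicycle. C9 carries the phenyl group and N6 as well as N1; C7 carries one hydrogen, C4 and N3. One bridge is N1 and N3, joined by a double bond. A second is N6 and C4, joined by another double bond. The third is a pair of saturated carbons: the one on C9 bears the aldehyde group, the one on C7 the methyl group. Both breaking bonds belong to the same bridge, and they are unlike in one respect: C9-N1 sits on the carbon with the phenyl group, N3-C7 on the carbon with the hydrogen.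

The step drawn here, read from left to right, is a retro-Diels-Alder loss of dinitrogen from the bicyclic adduct of an azine and an alkene.

With C9-N1 and N3-C7 gone, N1 and N3 leave as dinitrogen, `[N:3]#[N:1]`. The ring that remains in `C[C@@H]1[CH:7]=[CH:4][N:6]=[C:9](c2ccccc2)[C@H]1C=O` has six atoms. C9 stays bonded to N6 and to the phenyl group, and C7 stays bonded to C4. In that ring C9-N6 rises to a double bond, C7-C4 rises to a double bond and C4-N6 drops to a single bond, while N1-N3 rises to a triple bond.

Now the path itself. Barriers are counted from the minimum at the reactant end of the path; unless something else is named they are given in electronic energy, in the gas phase, at B3LYP-D3(BJ)/def2-SVP. Bond orders are Wiberg bond orders in the IAO basis.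

On the climb the atoms to watch are C9, N1, N3 and C7. At 25% of the stretch of the path in which the bonds change the electronic energy at B3LYP-D3(BJ)/def2-SVP in the gas phase is 7.2 kcal/mol above the minimum at the reactant end of the path, with C9-N1 at 1.83 Å (bond order 0.56), N3-C7 at 1.79 Å (0.61).

Where does the transition state lie? The transition state lies at 27% of the stretch of the path in which the bonds change. The two breaking bonds have made 39% of their change in bond order at the transition state, on average: by that measure (under 40% early, over 60% late) it is early; where it lies on the way, in per cent of the stretch, is another measure.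

How high does the energy stand there? The calculation gives a barrier in electronic energy above the minimum at the reactant end of the path at B3LYP-D3(BJ)/def2-SVP in the gas phase that comes to 7.2 kcal/mol. Beside it stands a barrier in electronic energy above the minimum at the reactant end of the path at ωB97M-V/def2-TZVP//B3LYP-D3(BJ)/def2-SVP in the gas phase that comes to 10.8 kcal/mol.

Do C9-N1 and N3-C7 change together or one after the other? Along the path C9-N1 and N3-C7 change together. C9-N1 is half changed at 32% of the stretch of the path in which the bonds change, and N3-C7 is half changed at 34% of that stretch. Along the path the bonds change in one stage.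

The next point of the path again turns on C9, N1, N3 and C7. At 50% of the stretch of the path in which the bonds change the electronic energy at B3LYP-D3(BJ)/def2-SVP in the gas phase is 0.8 kcal/mol below the minimum at the reactant end of the path, with C9-N1 at 2.08 Å (bond order 0.24), N3-C7 at 2.07 Å (0.26). At 50% of that stretch the path is not yet at its end: the energy there lies 32.8 kcal/mol above the minimum at the product end of the path. The step as a whole comes with a -33.6 kcal/mol reaction energy in electronic energy between the minima at the two ends of the path at B3LYP-D3(BJ)/def2-SVP in the gas phase.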